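`CC(=O)[C:7]#[N+:6][O-:5].C[C:3]1=[CH:1]C1`

The bonds to be made are C7-C1 and O5-C3, and the whole reaction is written `CC(=O)[C:7]#[N+:6][O-:5].C[C:3]1=[CH:1]C1>>CC(=O)[C:7]1=[N:6][O:5][C@:3]2(C)C[C@H:1]12`. The new bond C7-C1 joins the carbon end of one reactant to the hydrogen-bearing ring carbon of the other, and the new bond O5-C3 joins the oxygen end of that reactant to the methyl-bearing ring carbon. In the same step, C7-N6 drops from a triple to a double bond and C1-C3 drops to a single bond.

The reactant that supplies C7, N6 and O5 is `CC(=O)[C:7]#[N+:6][O-:5]`. It is an open chain of three reacting atoms: C7 at one end, N6 in the middle with a formal positive charge, and O5 at the other end with a formal negative charge. An acetyl group sits on C7, and its carbonyl carbon is the neighbour of that reacting carbon.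

The other reactant, `C[C:3]1=[CH:1]C1`, is a three-membered carbon ring. C3 carries a methyl group, C1 carries one hydrogen, and a methylene group links the two.

The product is `CC(=O)[C:7]1=[N:6][O:5][C@:3]2(C)C[C@H:1]12`, and it is bicyclic. A five-membered ring with one nitrogen and one oxygen shares an edge with a three-membered carbon ring. The larger ring runs through C7, N6, O5, C3 and C1, and the edge it shares is the link between C3 and C1. In the product, the acetyl group remains on C7, now a ring atom. The methyl group remains on C3, which also carries O5 and has no hydrogen. C1 keeps its hydrogen, and the methylene group still bridges C1 and C3. As drawn, C3 and C1 are both stereocentres.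

This reaction's class has a card, which rests on 54 reactions of our own computing; each is, as drawn, a 1,3-dipolar cycloaddition of a nitrile oxide to an alkene, and has a path that joins its two ends; all of them pair a nitrile oxide with a cyclopropene. Energies are electronic energies at ωB97M-V/def2-TZVP//B3LYP-D3(BJ)/def2-SVP in the gas phase; a barrier counts from the separated molecules. The card's barriers have a median of 9.7 kcal/mol; eight of ten lie between 8.6 kcal/mol and 12.7 kcal/mol. How far such an estimate carries, the members show: left out in turn and given the median of the others, they are missed by 1.4 kcal/mol on the mean; for 70% of them the estimate lies within two kcal/mol. Made without this reaction, the estimate is 9.7 kcal/mol. Calculated, the barrier is 7.2 kcal/mol. Among the card's barriers this one lies under the lower end of the span that holds eight of ten. At 2.5 kcal/mol too high, the estimate's miss is larger than the card's mean error of 1.4 kcal/mol. At the saddle point, C7-C1 measures 2.26 Å to 2.31 Å in eight of ten of the card's reactions, 2.28 Å by the card's estimate and 2.23 Å in the calculation; O5-C3 measures 2.35 Å to 2.52 Å in eight of ten of the card's reactions, 2.43 Å by the card's estimate and 2.75 Å in the calculation. By how far its bonds have changed, this is an early transition state.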